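`C=C/[CH:2]=[N+:8](/C)[O-:9].CN(C)C(=O)[C:4]#[N:7]`

C2-N7 and O9-C4 are the two bonds that have to be made in `C=C/[CH:2]=[N+:8](/C)[O-:9].CN(C)C(=O)[C:4]#[N:7]>>C=C[C@@H:2]1[N:8](C)[O:9][C:4](C(=O)N(C)C)=[N:7]1`. C2-N8 drops to a single bond. N7-C4, a triple bond in `CN(C)C(=O)[C:4]#[N:7]`, is a double bond in `C=C[C@H:2]1[N:7]=[C:4](C(=O)N(C)C)[O:9][N:8]1C`. The atoms C2, N8, O9, C4 and N7 make up a five-membered ring in that product, with the vinyl group on C2, the methyl group on N8 and the dimethylamide group on C4.

As drawn, from left to right, this step is a 1,3-dipolar cycloaddition of a nitrone to a nitrile.

How high does the path climb on the way to this ring, and can one value answer that? A value needs a convention behind it: barriers are counted from the separated molecules; unless something else is named they are given in electronic energy, in the gas phase, at ωB97M-V/def2-TZVP//B3LYP-D3(BJ)/def2-SVP. On that footing the calculation gives a barrier in electronic energy above the separated molecules at ωB97M-V/def2-TZVP//B3LYP-D3(BJ)/def2-SVP in the gas phase that comes to 11.9 kcal/mol. The saddle point stays the same through everything that comes next; only the way of quoting its height changes.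

What becomes of the value once the energy is no longer the bare electronic one? Zero-point energy is the first step away from it, and here the saddle point stands at a barrier in electronic energy with zero-point energy above the separated molecules at ωB97M-V/def2-TZVP//B3LYP-D3(BJ)/def2-SVP in the gas phase that comes to 13.0 kcal/mol. Enthalpy is the next kind, with a barrier in enthalpy above the separated molecules at ωB97M-V/def2-TZVP//B3LYP-D3(BJ)/def2-SVP in the gas phase that comes to 12.5 kcal/mol.

What does free energy make of the same saddle point? The harmonic treatment yields a barrier in free energy (harmonic, 1 atm) above the separated molecules at ωB97M-V/def2-TZVP//B3LYP-D3(BJ)/def2-SVP in the gas phase that comes to 25.8 kcal/mol.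

Does the handling of soft vibrations change that value? The treatment of low modes after Grimme gives each vibration an entropy between that of a harmonic oscillator and that of a free rotor, closer to the rotor the softer the vibration, while zero-point energy and enthalpy stay harmonic. With this treatment the saddle point comes out at a barrier in free energy (low modes after Grimme, 1 atm) above the separated molecules at ωB97M-V/def2-TZVP//B3LYP-D3(BJ)/def2-SVP in the gas phase that comes to 26.8 kcal/mol.

Which values belong to the other standard state? The harmonic treatment has a barrier in free energy (harmonic, 1 M) above the separated molecules at ωB97M-V/def2-TZVP//B3LYP-D3(BJ)/def2-SVP in the gas phase that comes to 24.0 kcal/mol. The low-mode treatment has a barrier in free energy (low modes after Grimme, 1 M) above the separated molecules at ωB97M-V/def2-TZVP//B3LYP-D3(BJ)/def2-SVP in the gas phase that comes to 24.9 kcal/mol.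

What happens when the energy itself comes from other levels of theory, on the same structures? With the saddle point and the minima on both sides kept as optimised at B3LYP-D3(BJ)/def2-SVP, the barrier in electronic energy above the separated molecules in the gas phase comes to 11.1 kcal/mol at B3LYP-D3(BJ)/def2-SVP, 17.5 kcal/mol at B3LYP/6-31G(d), 12.3 kcal/mol at PBE0-D3(BJ)/def2-TZVP, 14.6 kcal/mol at ωB97X-D/6-311+G(d,p) and 11.9 kcal/mol at ωB97M-V/def2-TZVP.

How far does each of these stand from the level that produced the geometries? For the first of them, in electronic energy in the gas phase, the change from B3LYP-D3(BJ)/def2-SVP to B3LYP/6-31G(d)//B3LYP-D3(BJ)/def2-SVP raises the barrier, counted from the separated molecules, by 6.4 kcal/mol. For the second, in electronic energy in the gas phase, the change from B3LYP-D3(BJ)/def2-SVP to PBE0-D3(BJ)/def2-TZVP//B3LYP-D3(BJ)/def2-SVP raises the barrier, counted from the separated molecules, by 1.2 kcal/mol. For the third, in electronic energy in the gas phase, the change from B3LYP-D3(BJ)/def2-SVP to ωB97X-D/6-311+G(d,p)//B3LYP-D3(BJ)/def2-SVP raises the barrier, counted from the separated molecules, by 3.5 kcal/mol.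

Where does the step lead once the ring is closed? The step has a reaction energy in electronic energy between the minima at the two ends of the path at ωB97M-V/def2-TZVP//B3LYP-D3(BJ)/def2-SVP in the gas phase that comes to -11.8 kcal/mol. It also has a reaction energy in electronic energy between the minima at the two ends of the path at B3LYP-D3(BJ)/def2-SVP in the gas phase that comes to -5.2 kcal/mol.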